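The bonds to be made and broken can be read from `F[C:7]F.C1CC[C:5](C2OCCO2)=[CH:9]C1>>F[C:7]1(F)[C@H:9]2CCCC[C@@:5]12C1OCCO1`: C7-C9 and C7-C5 form, and C9-C5 drops to a single bond. The step drawn here, read from left to right, is an addition of a singlet carbene to an alkene (cyclopropanation).

On the left stand two molecules. The carbene `F[C:7]F` is difluorocarbene, a single carbon, C7, bearing two fluorine atoms. The alkene `[CH:9]1=[C:5](C2OCCO2)CCCC1` is a cyclohexene: a six-membered carbocycle in which C5 and C9 are the doubly bonded pair and the other four ring atoms are methylene carbons. C9 carries one hydrogen. C5 carries no hydrogen; its substituent is a five-membered dioxolane ring, attached through the carbon that lies between the two ring oxygen atoms. On the right stands one molecule, `F[C:7]1(F)[C@H:9]2CCCC[C@:5]21C1OCCO1`. C7 now has four neighbours: its two fluorine atoms, C5 and C9. The atoms C5, C7 and C9 make up a three-membered ring, which shares the C9-C5 edge with the six-membered ring in a fused bicycle. C5 is now bonded to four carbons: C7, C9, a ring methylene carbon and the dioxolane carbon. C5 and C9 are stereocentres in the product, each drawn with its configuration specified.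

Each reaction energy is taken between the separate, relaxed molecules of the two sides; the energies are electronic, in the gas phase; the geometries come from B3LYP-D3(BJ)/def2-SVP and stay the same at both levels. This step's reaction energy reads -52.1 kcal/mol at M06-2X/def2-TZVP and -49.3 kcal/mol at ωB97M-V/def2-TZVP: the reaction energy shifts by +2.8 kcal/mol. For this class (134 counted steps), the shift has a median of +2.9 kcal/mol, eight of ten from +2.3 kcal/mol to +3.4 kcal/mol; this step, one of those counted, lies inside that span. On a further step of the class, its reaction energy at M06-2X/def2-TZVP plus 2.9 kcal/mol stands for the one at ωB97M-V/def2-TZVP; the margin is 0.6 kcal/mol, that span's farthest reach from its median; it is the shift's spread that the margin measures: how near either level comes to the true value is another matter. Worked on this step, -52.1 kcal/mol plus 2.9 kcal/mol makes -49.2 kcal/mol; the value computed at ωB97M-V/def2-TZVP is -49.3 kcal/mol, 0.1 kcal/mol away, inside the margin.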